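Seeing `c1cc(cc(O)c1O)/C=C/C(=O)N[c:8]1[cH:1][cH:2]c(O)c(NC(=O)CC)c1.[CH3:6]>>C(CC)(NC1C(O)=[CH:2][C@H:1]([CH3:6])[C:8](C=1)NC(/C=C/c1ccc(c(O)c1)O)=O)=O`, the forecaster reasoned that C1 would change from planar to tetrahedral as the new C1-C6 bond forms. The change drawn is an addition of a small carbon radical to a carbon of a six-membered aromatic ring. The methyl radical carbon C6 bonds to C1, a ring carbon that carries one hydrogen and sits between C8 and C2. C1-C6 is the one bond drawn as forming.

The forecaster reasoned that the ring would pay a price for this change. It thought that only a small part of that price would fall due at the transition state, because the step should release energy and the transition state should be early. The forecaster reasoned from methyl addition to plain benzene as the parent case. It thought that joining two species into one would add a free energy cost to that parent barrier.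

The substituents were then expected to help slightly. The forecaster reasoned that spin in the product radical would collect on C8, on C2 and on the ring carbon para to C1. Both amide nitrogens should then stabilize the radical through their lone pairs. The hydroxyl group was thought to add little. Polar effects should give no real gain, since the forecaster judged the electron-rich ring a poor partner for the slightly nucleophilic methyl radical. The forecaster concluded that radical stabilization would put the barrier slightly below the parent value. With an early transition state, the forming C1-C6 bond should remain long.

Now for the numbers: energies are gas-phase free energy (low modes after Grimme, 1 atm and 298 K), counted from the isolated molecules. Behind both geometries and energies stands OrbMol v2, a neural network potential.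

The step comes out with a 17.3 kcal/mol barrier, and the blind forecast of 17.0 kcal/mol for the barrier lies 0.3 kcal/mol under the calculated value. For the overall change, the computation returns a -6.0 kcal/mol reaction energy between the separated, relaxed molecules of the two sides. The barrier rests on one starting conformer.

Next come the ring bonds on either side of the attacked carbon. The two bonds at C1 show a C8-C1 length of 1.39 Å at the reactant end and C1-C2 at 1.39 Å at the path's start. The computed saddle point shows a C8-C1 distance of 1.41 Å in the transition state and C1-C2 at 1.41 Å at the saddle. The product structure has a C8-C1 distance of 1.50 Å at the product end and C1-C2 at 1.50 Å at the path's product end.

The new bond remains. The product structure shows C1-C6 at 1.54 Å at the end of the path. The saddle point has C1-C6 measuring 2.21 Å in the transition structure, and the guess of 2.30 Å for C1-C6 is 0.09 Å longer than the calculated value. The potential aims to copy ωB97M-V/def2-TZVPD. A fit to DFT on like steps raised the energy of the separated reactants by four tenths of a kcal/mol.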